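`N#[C:2][CH2:1]/[N:8]=[N:7]/N`

Take the ring of four reacting atoms at the saddle point of this step, C1, C2, N7 and N8, and find them in the reaction as drawn: `N#[C:2][CH2:1]/[N:8]=[N:7]/N>>N#[C:2][N:7](N)[N:8]=[CH2:1]`. The steps classed with this one are steps that start from one molecule, taken from a public data set and computed anew; they share one pattern of bonds with it: a carbon-nitrogen bond forms, a carbon-carbon bond breaks, a carbon-nitrogen single bond becomes a double bond and a nitrogen-nitrogen double bond becomes a single bond. The class takes in which changing bonds share an atom and leaves out all else in a structure; in size the members go up to 10 non-hydrogen atoms.

What is the starting molecule? You have an open, unbranched chain: a cyano group, a methylene carbon, then three nitrogens in a row. Both structures carry no formal charge as drawn. Which atoms do you look at? C2 is the carbon of the cyano group, triple-bonded to its nitrogen, and it is joined to C1. C1 is the methylene carbon: it bears two hydrogens and links C2 to N8. N8 bears no hydrogen and is double-bonded to N7. N7 also bears no hydrogen; its other neighbour is the amino group that ends the chain.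

What must change between these atoms? N7-C2 forms and C1-C2 breaks. C1-N8 rises to a double bond, and N7-N8 drops to a single bond.

What is new in the product? N7 now bears three neighbours: the cyano group through C2, the amino group, and N8. N8 now has a double bond to C1, a methylene end with no carbon neighbour.

In this class one molecule passes through the saddle point; level, geometries and harmonic frequencies: B3LYP-D3(BJ)/def2-SVP; an ideal gas, 298.15 K, 1 atm; barriers count from the minimum at the reactant end of the path. Three terms lead from the electronic barrier to the free energy of activation: zero-point energy, thermal enthalpy, and minus the temperature times the entropy, each as a change. In free energy the barrier of this step reads 71.4 kcal/mol, in electronic energy 72.1 kcal/mol: they differ by the correction, -0.7 kcal/mol. In the 31 steps counted for this class the median correction is -1.6 kcal/mol, four in five from -2.7 kcal/mol to -0.6 kcal/mol; this step's correction lies inside that range. On a further step of the class take 1.6 kcal/mol off the electronic barrier and keep a margin of 1.1 kcal/mol: that held in at least four of five counted steps. What the median correction gives here, 70.5 kcal/mol, misses the computed 71.4 kcal/mol by 0.9 kcal/mol: inside the margin.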